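How high is the barrier for this selenium compound to shed its selenium, and what does the transition state look like?

Let us begin with what the forecaster could see and what it could not. It had the structures, the bonds that change, the level and the medium, and it had no number from the calculation. The step as drawn is `COC(=O)C[C:9](C)([CH3:1])[Se@:2](C)=[O:4]>>COC(=O)C[C:9](C)=[CH2:1].C[Se:2][OH:4]`. The step drawn here, read from left to right, is a selenoxide syn elimination.

Read the drawing from the left. C9 carries a methyl group, a methylene that leads to the ester group, the carbon C1 and Se2. Se2 carries its own methyl group and O4, and H1 is one of the hydrogens on C1. On the right stand two molecules: an alkene whose double bond joins C9 and C1, and a small selenium compound in which O4 bears the former H1. So H1-O4 forms, H1-C1 breaks, C9-Se2 breaks, Se2-O4 drops to a single bond, and C1-C9 rises to a double bond.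

The forecaster pictured O4 reaching back to take H1 from C1 as C9-Se2 came apart. The forecaster reasoned that the carbon-selenium bond at this tertiary centre should be weak. It reasoned that the polarized selenium-oxygen bond should offer a basic oxygen and make the internal abstraction easy. The forecaster concluded that the free-energy barrier should be easy to pass, and it guessed a figure for it. For the transition state the forecaster expected H1 to stand roughly midway between C1 and O4, and it guessed a length for each of those two bonds. The forecaster judged that C9-Se2 would be elongated yet unsevered. The forecaster inferred that this balance of partly broken and partly formed bonds would put the transition state in a central position on the path.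

Now the calculation. Here the level is ωB97M-V/def2-TZVP//B3LYP-D3(BJ)/def2-SVP in the gas phase, energies are told in free energy (harmonic, 1 atm) and a barrier is measured from the minimum at the reactant end of the path, save where something else is named.

For this step the calculation gives a 21.3 kcal/mol barrier in free energy (harmonic, 1 atm) above the minimum at the reactant end of the path at ωB97M-V/def2-TZVP//B3LYP-D3(BJ)/def2-SVP in the gas phase. The blind forecast of 19.0 kcal/mol for the barrier in free energy (harmonic, 1 atm) above the minimum at the reactant end of the path at ωB97M-V/def2-TZVP//B3LYP-D3(BJ)/def2-SVP in the gas phase proved 2.3 kcal/mol too low. The path runs in one stage, and the step carries a reaction energy of -7.2 kcal/mol in free energy (harmonic, 1 atm) between the minima at the two ends of the path at ωB97M-V/def2-TZVP//B3LYP-D3(BJ)/def2-SVP in the gas phase.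

Next, the atoms in motion. The carbon side of H1 goes from an H1-C1 distance of 1.10 Å at the reactant end of the path to an H1-C1 distance of 1.33 Å at the transition state. The forecast of 1.33 Å for H1-C1 proved exactly right, which counts as a hit. On the oxygen side, the calculation pairs an H1-O4 distance of 0.98 Å at the product end of the path with an H1-O4 distance of 1.28 Å at the transition state. The forecast of 1.32 Å for H1-O4 proved 0.04 Å too long, which counts as a hit. The selenium departs along a bond that runs from a C9-Se2 distance of 2.07 Å at the reactant end of the path to a C9-Se2 distance of 2.53 Å at the transition state.

To judge how far the bonds have come, note that the charges are IAO charges and the bond orders are of Wiberg's kind, in the IAO basis, at B3LYP-D3(BJ)/def2-SVP. The optimised structure has H1-O4 with a bond order of 0.41 at the transition state, H1-C1 with a bond order of 0.49 and C9-Se2 with a bond order of 0.41. Beside them stands C1-C9 with a bond order of 1.32. The bond order of C9-Se2 at the transition state, 0.41, is smaller than that of H1-C1, 0.49.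

The charges move as well. Selenium goes from a charge of 1.07 e on Se2 at the reactant end of the path to a charge of 0.71 e on Se2 at the transition state. The carbon it leaves goes from a charge of -0.07 e on C9 at the reactant end of the path to a charge of 0.05 e on C9 at the transition state.

Now put the bonds on a common scale. H1-O4 has covered 50% of the way to its product bond order, and H1-C1 has covered 47% of the way to its product bond order. At the transition state, H1-O4 and H1-C1 are about equally far along. C9-Se2 has covered 47% of the way to its product bond order at the transition state, and the three forming and breaking bonds have made 48% of their change in bond order on average. The step has a synchronicity of 0.98 at the transition state. On the look of the transition state, the blind forecast that the transition state would be central holds: this is a central transition state.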